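`C[C:1](=[O:3])[O:6][C@:2](C)(c1ccccc1)[CH3:4]`

Six atoms make up the ring in which the bonds change, namely H4, O3, C1, O6, C2 and C4, and the step as drawn is `C[C:1](=[O:3])[O:6][C@:2](C)(c1ccccc1)[CH3:4]>>C[C:1]([OH:3])=[O:6].C[C:2](c1ccccc1)=[CH2:4]`.

As drawn, from left to right, this step is an ester pyrolysis (syn elimination of an acid from a carboxylic or carbonic ester).

On the left stands one molecule, `C[C:1](=[O:3])[O:6][C:2](C)([CH3:4])c1ccccc1`, the acetate ester of a tertiary benzylic alcohol. O3 is its carbonyl oxygen, and O6 is the ester oxygen, bound to the tertiary carbon C2. A methyl group sits on the carbonyl carbon C1. C2 bears a phenyl group and two methyl groups, and it has no hydrogen of its own. One of those methyl groups is labelled: its carbon is C4, and H4 is one of its three hydrogens.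

On the right stand two molecules. `CC(=O)O` is acetic acid, and `[CH2:4]=[C:2](C)c1ccccc1` is alpha-methylstyrene, with C4 as the methylene end of its alkene and the phenyl group on the inner alkene carbon C2.

H4-O3 is the new bond on the product side, the hydroxyl bond of the acid. H4-C4 breaks, and C2-O6 breaks. C1-O3 drops to a single bond, and O6-C1 rises to a double bond, which makes O6 the carbonyl oxygen of the acid. C4-C2 rises to a double bond.

The two reaction energies told here are taken between the separate, relaxed molecules of the two sides, as the product side's energy less the reactant side's; a single level serves throughout, B3LYP-D3(BJ)/def2-SVP in the gas phase, for geometries and harmonic frequencies too; in this class one molecule becomes two; 298.15 K, every species an ideal gas at 1 atm.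

This step's reaction energy is 17.6 kcal/mol in electronic energy and 2.9 kcal/mol in free energy: a correction of -14.7 kcal/mol.

The entropy term alone comes to -13.0 kcal/mol: two molecules move and turn freely where one did, and what was vibration is now free motion; beside the entropy term stands -1.7 kcal/mol of zero-point energy and thermal enthalpy.

Whatever the class, over 8,144 computed steps in which one molecule becomes two, the largest with 24 non-hydrogen atoms, -15.1 kcal/mol is the median correction, and from -17.1 kcal/mol to -13.3 kcal/mol lie four in five; without a class to go by, the estimate is the electronic reaction energy less 15.1 kcal/mol, give or take 2.0 kcal/mol. The margin is too narrow for some kinds of splitting, though, which take off about 18 kcal/mol.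

In this class by itself 226 steps are counted: a median correction of -14.9 kcal/mol, with four in five from -15.9 kcal/mol to -14.0 kcal/mol; the step told here stands inside that range.

The reaction energy in free energy of a further step of this class is estimated by its electronic reaction energy less 14.9 kcal/mol, the margin being 1.0 kcal/mol, as far as that range reaches from the median; the margins told here describe the correction's spread, not the reaction energy's accuracy.

For this step the coarser estimate is 2.5 kcal/mol, the computed value 2.9 kcal/mol: 0.4 kcal/mol away, inside the coarser rule's margin of 2.0 kcal/mol.

The class's rule on this step: 17.6 kcal/mol less 14.9 kcal/mol gives 2.7 kcal/mol, 0.2 kcal/mol from the computed 2.9 kcal/mol, inside the class's margin of 1.0 kcal/mol; here the class's rule comes nearer.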